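Let us begin with what we can read off the board. The first reaction we draw is `C=C[C:3]#[N+:8][O-:4].COB(OC)[C:5]#[CH:1]>>C=C[c:3]1[n:8][o:4][cH:1][c:5]1B(OC)OC`. On C3 sits a vinyl group. On C5 sits the boron atom with its two methoxy groups, and C1 carries a hydrogen. N8 stands between C3 and O4 and bears no group of its own.

The alkyne `[CH:1]#[C:5]B(OC)OC` stays as drawn in all four members. Only the partner across from it changes. Beside the vinyl compound we write `[O-:4][N+:8]#[C:3]Br`, `C[C:3]#[N+:8][O-:4]` and `[O-:4][N+:8]#[C:3]C(F)(F)F`, which give the bromo, methyl and trifluoromethyl members. In each of them two bonds form, C3-C5 and O4-C1. Let us walk round the ring as it closes: C3, N8, O4, C1, C5 and back to C3, a ring of five atoms. Drawn out, the vinyl product is `C=C[c:3]1[n:8][o:4][cH:1][c:5]1B(OC)OC`. The boron group on C5 and the vinyl group on C3 stand on neighbouring ring atoms, and the hydrogen on C1 sits next to O4.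

The group that varies stands directly on a reacting atom, C3, in every member. How do we sort the four as drawn? Three of them attach through carbon: the methyl group, the trifluoromethyl group with its three fluorines, and the vinyl group with its double bond next to C3. The bromo member stands apart, with bromine bonded straight to C3.

What might each group do to the barrier? The forecaster reasoned that a group would help by pulling down the frontier orbitals of the dipole and by making C3 more electrophilic. It reasoned that any conjugation in the linear dipole would have to be paid back on bending. The forecaster expected that the trifluoromethyl member would have the lowest barrier, because that group would withdraw strongly and would have no conjugation to give up. It argued that the bromo member would come next, because bromine would withdraw as well but would donate a little through its lone pairs. The forecaster judged that the methyl member would be the plain reference in third place. The forecaster expected that the vinyl member would have the highest barrier, because its conjugation would stabilize the reactant and would make bending costlier.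

Now we need energies. Unless something else is named, an energy here is an electronic energy at ωB97M-V/def2-TZVP on geometries from B3LYP-D3(BJ)/def2-SVP in the gas phase and a barrier is counted from the separated molecules. On the four barriers, the blind forecast that the barriers would rise in the order the trifluoromethyl member, the bromo member, the methyl member and the vinyl member does not hold: in rising order of the barrier in electronic energy above the separated molecules at ωB97M-V/def2-TZVP//B3LYP-D3(BJ)/def2-SVP in the gas phase: the bromo member, 9.2 kcal/mol; the trifluoromethyl member, 10.3 kcal/mol; the methyl member, 11.9 kcal/mol, and the vinyl member, 12.8 kcal/mol, about the same. The four span a range of 3.6 kcal/mol between the lowest and the highest value of the barrier in electronic energy above the separated molecules at ωB97M-V/def2-TZVP//B3LYP-D3(BJ)/def2-SVP in the gas phase in the series. Beside it we can set a range of 3.9 kcal/mol between the lowest and the highest value of the barrier in electronic energy above the separated molecules at B3LYP-D3(BJ)/def2-SVP in the gas phase in the series.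

Which quantity do we hold up against these barriers? We begin with the energy of the whole reaction, from the two separate molecules to the closed ring. In rising order of the reaction energy in electronic energy between the separate, relaxed molecules of the two sides at ωB97M-V/def2-TZVP//B3LYP-D3(BJ)/def2-SVP in the gas phase: the bromo member, -88.0 kcal/mol, and the trifluoromethyl member, -87.2 kcal/mol, about the same; the methyl member, -80.8 kcal/mol; the vinyl member, -79.6 kcal/mol. Does the reaction energy go along with the barrier here? Among the four members, in every pair that differs in both, the lower barrier in electronic energy above the separated molecules at ωB97M-V/def2-TZVP//B3LYP-D3(BJ)/def2-SVP in the gas phase goes with the lower reaction energy between the separate, relaxed molecules of the two sides; in one further pair the barrier differs though the reaction energy does not.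

Next we look at the transition state itself. By bond order is meant the Wiberg bond order in the IAO basis, by charge the IAO charge, at B3LYP-D3(BJ)/def2-SVP. How far have the two new bonds come? The transition state is early in all four members. At the transition state of the methyl member, O4-C1 and C3-C5 are about equally far along, and O4-C1 and C3-C5 are about equally far along at the transition state of the bromo member. At the transition state of the vinyl member, C3-C5 and O4-C1 are about equally far along.

Now let us take a ruler to the two forming bonds, one at a time, beginning with the one between the two carbons. In rising order of the length of C3-C5 at the transition state: the methyl member, 2.26 Å, and the trifluoromethyl member, 2.26 Å, and the vinyl member, 2.26 Å, about the same; the bromo member, 2.31 Å. The other one runs from the oxygen to the alkyne end. In rising order of the length of O4-C1 at the transition state: the methyl member, 2.19 Å, and the vinyl member, 2.22 Å, about the same; the bromo member, 2.26 Å; the trifluoromethyl member, 2.31 Å. Does the O4-C1 distance at the transition state go along with the barrier? Among the four members, in four of the five pairs that differ in both, the lower barrier in electronic energy above the separated molecules at ωB97M-V/def2-TZVP//B3LYP-D3(BJ)/def2-SVP in the gas phase goes with the longer O4-C1 distance at the transition state, in the other one with the shorter.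

That leaves the charges at the saddle point, and we walk along the reacting atoms member by member. At the oxygen we find a charge of -0.28 e on O4 at the transition state of the bromo member and a charge of -0.26 e on O4 at the transition state of the trifluoromethyl member. The other two members have a charge of -0.31 e on O4 at the transition state of the methyl member and a charge of -0.30 e on O4 at the transition state of the vinyl member. On the alkyne side, the boron-bearing carbon has a charge of -0.18 e on C5 at the transition state of the bromo member and a charge of -0.17 e on C5 at the transition state of the trifluoromethyl member. There the other two have a charge of -0.20 e on C5 at the transition state of the methyl member and a charge of -0.20 e on C5 at the transition state of the vinyl member. The atom that bears the varied group comes next. In rising order of the charge on C3 at the transition state: the bromo member, -0.12 e; the trifluoromethyl member, -0.04 e; the vinyl member, 0.05 e, and the methyl member, 0.06 e, about the same. Does the charge on C3 at the transition state go along with the barrier? Among the four members, in every pair that differs in both, the lower barrier in electronic energy above the separated molecules at ωB97M-V/def2-TZVP//B3LYP-D3(BJ)/def2-SVP in the gas phase goes with the more negative charge on C3 at the transition state.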